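`COc1cc[c:3](-[c:6]2[n:8][o:2][c:9](=O)[o:7]2)o1`

How far does the barrier of this step move between two kinds of calculation on one set of geometries, and what do I allow for on a next step of its class?

Let us begin with the drawing. On the left stands a furan ring with two groups on it: a methoxy group on one of the carbons bonded to the ring oxygen, and a dioxazolone ring on the other such carbon, C3. As drawn, the reaction is `COc1cc[c:3](-[c:6]2[n:8][o:2][c:9](=O)[o:7]2)o1>>COc1cc[c:3]([N:8]=[C:6]=[O:7])o1.O=[C:9]=[O:2]`. As drawn, from left to right, this step is a loss of carbon dioxide from a dioxazolone to an isocyanate (the Lossen type).

Start at C3. It is bonded to the ring oxygen and to a ring carbon of the furan, and its remaining bond goes to C6. The methoxy group stands on the carbon across the ring oxygen from C3, and none of its atoms carries a label. The dioxazolone ring has five atoms: C6, N8, O2, C9 and O7. C6 has a double bond to N8 and a single bond to O7. N8 is bonded to O2, and O2 to C9. C9 is the carbonyl carbon of the ring, and it is also bonded to O7.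

Three bonds break. C3-C6 breaks, and the ring comes off the furan at that point. N8-O2 breaks and C9-O7 breaks, and these two cut the ring into two fragments. One bond forms: C3-N8 is the new bond. C6-O7 rises to a double bond, and O2-C9 rises to a double bond. C3 now bears nitrogen in place of carbon, as the isocyanate group, and C9 leaves with its two oxygens as carbon dioxide.

Electronic energies in the gas phase, barriers from the reactant at its lowest located minimum; both levels on geometries from B3LYP-D3(BJ)/def2-SVP. -0.1 kcal/mol: by so much this step's barrier moves from B3LYP/def2-SVP, 38.2 kcal/mol, to B3LYP-D3(BJ)/def2-SVP, 38.1 kcal/mol. Over 213 steps of the class, computed alike, that change has a median of -0.3 kcal/mol; its middle eight tenths run from -0.6 kcal/mol to -0.2 kcal/mol: this step lies over the upper end of that span. A small median move, -0.3 kcal/mol: what counts on a next step of this class computed alike is the allowance, 0.3 kcal/mol around the barrier at B3LYP/def2-SVP with the median added: it held in eight of ten or more of these steps. For this step too the sum came within the allowance: 37.9 kcal/mol, 0.2 kcal/mol from its barrier at B3LYP-D3(BJ)/def2-SVP; the allowance is the longer of the span's two sides, so a step beyond the span's nearer end can still lie within the allowance; with nothing added the two barriers lie 0.1 kcal/mol apart; this step is itself among the 213 steps counted.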